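Let us begin with what the forecaster had in front of it. The forecaster saw the structures and the bonds that change, and it saw no number of the calculation. Here is the drawing on our board: `COc1ccc2nc(N(C)C)c([S@@:7]([CH2:5][CH:2]=[CH2:8])=[O:1])nc2c1>>N(C)(C)c1c(nc2c(ccc(c2)OC)n1)[S:7][O:1][CH2:8][CH:2]=[CH2:5]`.

We read it together. In the reactant S7 carries O1, the allylic carbon C5 and a carbon of a fused bicyclic ring. That ring holds two nitrogens. The carbon next to the one bearing sulfur has a dimethylamino group, and the other ring has a methoxy group. C5 is joined to C2, and C2 to C8 by a double bond. In the product O1 is bonded to both S7 and C8, and the double bond lies between C2 and C5. C8-O1 forms, C5-S7 breaks and S7-O1 drops from a double to a single bond. As drawn, the step is a [2,3]-sigmatropic shift of an allyl sulfoxide.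

Now we follow the forecaster's thinking. It pictured a compact, folded envelope for the transition state. The forecaster reasoned that the weak allylic carbon-sulfur bond should be cheap to stretch, and that this should ease the barrier. The forecaster argued that the two ring nitrogens should help the developing sulfenate and ease the barrier slightly. The dimethylamino group was thought to offset this in part, and the methoxy group should matter little. In the gas phase the forecaster expected the polar sulfoxide to lose some charge separation, which should also favour the climb. For the geometry, the forecaster pictured a moderately late transition state. It expected C5-S7 to be stretched there and C8-O1 to be partly formed.

We turn to the calculation, where the scale is gas-phase electronic energy, from the reactant-side minimum. The origin of the geometries and energies is OrbMol v2, which is a neural network potential. The step comes with a reaction energy of -4.2 kcal/mol, from start to end of the path. For the climb we write down a 22.1 kcal/mol barrier. The blind guess of 20.5 kcal/mol for the barrier lies 1.6 kcal/mol under the calculated value. The barrier comes from one initial conformer.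

Next we go through the saddle point bond by bond. Bond orders are Wiberg's, computed with GFN2-xTB. Around sulfur and the allyl carbons we find an S7-O1 bond order of 1.63 in the transition structure, a C2-C5 bond order of 1.49 and a C8-C2 bond order of 1.45.

Take the bond that breaks, where the calculation shows C5-S7 at 1.84 Å in the path's first minimum. Next on the board comes a C5-S7 bond order of 0.36 in the transition state, with C5-S7 measuring 2.40 Å in the transition state. The forecast of 2.40 Å for C5-S7 is exactly the calculated value.

Now the bond that forms, for which we note C8-O1 measuring 1.44 Å in the path's last minimum. The optimised saddle point shows a C8-O1 bond order of 0.34 in the transition structure, with C8-O1 at 2.02 Å in the transition structure. The forecast of 2.10 Å for C8-O1 is 0.08 Å longer than the calculated value. The potential imitates ωB97M-V/def2-TZVPD. The energy of the saddle point was lowered by three tenths of a kcal/mol, a correction fitted to DFT on steps of this kind. The sign of the gas-phase reaction energy is no guide to solution, where an allylic sulfoxide is as a rule favoured over its sulfenate, though less so with an electron-poor ring on sulfur.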